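Student: If a paper quotes one barrier for this cycloaddition, how high is that barrier at other levels of theory?

Tutor: Let us begin with the bonds. Between `CO[C:4]([CH:1]=[CH2:7])=[CH2:8]` and `N#C/[CH:2]=[CH:6]/Cl`, C7-C6 forms and C8-C2 forms. Inside the methoxy-bearing partner, C7-C1 drops to a single bond and C4-C8 drops to a single bond, while C1-C4 rises to a double bond. In the partner that carries the cyano group and the chlorine, C6-C2 drops to a single bond. The outcome is `CO[C:4]1=[CH:1][CH2:7][C@@H:6](Cl)[C@H:2](C#N)[CH2:8]1`, a six-membered carbon ring in which the chlorine stands on C6 and the cyano group on the neighbouring C2. At the saddle point the reacting atoms form a ring of six atoms, and its shape is exo.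

Now to how the numbers are made. The saddle point and the minima on both sides were optimised at B3LYP-D3(BJ)/def2-SVP in the gas phase. Every other level is a single point on those geometries. Before any energy, the convention: energies are given in electronic energy at B3LYP-D3(BJ)/def2-SVP in the gas phase, unless something else is named, and a barrier is counted from the separated molecules.

What is open, then? How high is the barrier at the level of the geometries themselves? What does each of the other levels give for the same saddle point? And what is the reaction energy at each of them?

The barriers come ahead of everything else. For this cycloaddition, with the saddle point and the minima on both sides kept as optimised at B3LYP-D3(BJ)/def2-SVP, the barrier in electronic energy above the separated molecules in the gas phase comes to 15.8 kcal/mol at B3LYP-D3(BJ)/def2-SVP, 24.4 kcal/mol at B3LYP/6-31G(d), 18.2 kcal/mol at M06-2X/6-31G(d), 13.9 kcal/mol at PBE0-D3(BJ)/def2-SVP, 20.4 kcal/mol at ωB97X-D/def2-SVP and 23.4 kcal/mol at ωB97X-D/def2-TZVP.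

The reaction energies get a paragraph of their own. The level of the geometries yields a reaction energy of -48.3 kcal/mol in electronic energy between the separate, relaxed molecules of the two sides at B3LYP-D3(BJ)/def2-SVP in the gas phase. Next in the series stands a reaction energy of -39.8 kcal/mol in electronic energy between the separate, relaxed molecules of the two sides at B3LYP/6-31G(d)//B3LYP-D3(BJ)/def2-SVP in the gas phase. Then comes a reaction energy of -54.2 kcal/mol in electronic energy between the separate, relaxed molecules of the two sides at M06-2X/6-31G(d)//B3LYP-D3(BJ)/def2-SVP in the gas phase. The fourth level has a reaction energy of -58.3 kcal/mol in electronic energy between the separate, relaxed molecules of the two sides at PBE0-D3(BJ)/def2-SVP//B3LYP-D3(BJ)/def2-SVP in the gas phase. The two remaining levels share a name apart from the basis set, and the one with the basis set of the geometries returns a reaction energy of -55.5 kcal/mol in electronic energy between the separate, relaxed molecules of the two sides at ωB97X-D/def2-SVP//B3LYP-D3(BJ)/def2-SVP in the gas phase. Its companion returns a reaction energy of -48.2 kcal/mol in electronic energy between the separate, relaxed molecules of the two sides at ωB97X-D/def2-TZVP//B3LYP-D3(BJ)/def2-SVP in the gas phase.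

Only now the shifts against the level of the geometries, in the same order of levels. Going from B3LYP-D3(BJ)/def2-SVP to B3LYP/6-31G(d)//B3LYP-D3(BJ)/def2-SVP, in electronic energy in the gas phase, raises the barrier, counted from the separated molecules, by 8.6 kcal/mol. Going from B3LYP-D3(BJ)/def2-SVP to M06-2X/6-31G(d)//B3LYP-D3(BJ)/def2-SVP, in electronic energy in the gas phase, raises the barrier, counted from the separated molecules, by 2.4 kcal/mol. Going from B3LYP-D3(BJ)/def2-SVP to PBE0-D3(BJ)/def2-SVP//B3LYP-D3(BJ)/def2-SVP, in electronic energy in the gas phase, lowers the barrier, counted from the separated molecules, by 1.9 kcal/mol. For the last pair of levels, going from B3LYP-D3(BJ)/def2-SVP to ωB97X-D/def2-SVP//B3LYP-D3(BJ)/def2-SVP, in electronic energy in the gas phase, raises the barrier, counted from the separated molecules, by 4.6 kcal/mol. Finally, going from B3LYP-D3(BJ)/def2-SVP to ωB97X-D/def2-TZVP//B3LYP-D3(BJ)/def2-SVP, in electronic energy in the gas phase, raises the barrier, counted from the separated molecules, by 7.6 kcal/mol.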